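Two groups sit beside the reacting atoms in `C[Si](C)(C)[CH:1]=[N+:2]=[N-:5].FC(F)(F)[C:3]#[CH:6]>>C[Si](C)(C)[C@@H:1]1[N:2]=[N:5][C:3](C(F)(F)F)=[CH:6]1`: a trimethylsilyl group on C1 and a trifluoromethyl group on C3. The step drawn here, read from left to right, is a 1,3-dipolar cycloaddition of a diazo compound to an alkyne.

What does each molecule bring? In the diazo compound `C[Si](C)(C)[CH:1]=[N+:2]=[N-:5]`, the reacting atoms form a chain, C1, N2 and N5. C1 carries one hydrogen and the silicon of the trimethylsilyl group. As drawn, C1-N2 and N2-N5 are double bonds, with a formal positive charge on N2 and a formal negative charge on N5. The alkyne `[CH:6]#[C:3]C(F)(F)F` has its triple bond between C6 and C3. C3 carries the trifluoromethyl group and C6 carries a hydrogen, so C6 is the terminal carbon of the alkyne.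

Which atoms meet? C1 and N5 are the two ends of the diazo chain, and N2 stands between them. C1 meets C6, the alkyne carbon with the hydrogen. N5 meets C3, the alkyne carbon with the trifluoromethyl group.

Which bonds change? Two bonds form, C1-C6 and N5-C3. C1-N2 drops to a single bond. C6-C3, a triple bond in the alkyne, is a double bond in the product.

What is new in the product? `C[Si](C)(C)[C@H:1]1[CH:6]=[C:3](C(F)(F)F)[N:5]=[N:2]1` holds a five-membered ring of C1, N2, N5, C3 and C6, closed by the two new bonds. C1 now bears its hydrogen, the silicon, N2 and C6, and it is a stereocentre. C3 now bears N5 beside the trifluoromethyl group. No formal charge remains on N2 or N5.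

Both barriers are electronic energies in the gas phase, counted from the separated molecules, on geometries from B3LYP-D3(BJ)/def2-SVP. This step's barrier reads 7.9 kcal/mol at B3LYP-D3(BJ)/def2-SVP and 11.7 kcal/mol at ωB97M-V/def2-TZVP, a move by +3.8 kcal/mol. That move has a median of +3.7 kcal/mol in its class (226 steps computed alike) and runs from +2.8 kcal/mol to +6.4 kcal/mol in eight of ten: this step lies inside that span. Add the class's median to a barrier at B3LYP-D3(BJ)/def2-SVP: in eight of ten or more of these steps the sum lay within 2.7 kcal/mol of the barrier at ωB97M-V/def2-TZVP; on a next step of the class allow for as much. Held against this step: the sum, 11.6 kcal/mol, lies 0.1 kcal/mol from the barrier at ωB97M-V/def2-TZVP, 11.7 kcal/mol: inside the allowance.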